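`CC[c:6]1o[cH:9][cH:8][cH:5]1.O=C[C:1](Cl)=[CH2:4]`

I start with the bonds. C6-C4 forms. C9-C1 forms. Those are the two new bonds, and they join the two molecules. The partners are `CC[c:6]1o[cH:9][cH:8][cH:5]1` and `O=C[C:1](Cl)=[CH2:4]`. In the furan, C6 bears the ethyl group and C9 bears a hydrogen; both are joined to the ring oxygen. In the other molecule, C1 bears the chlorine and the aldehyde group, and C4 is the methylene end.

Now the bonds that are already there. C6-C5 drops to a single bond. C8-C9 drops to a single bond. C5-C8 rises to a double bond. C4-C1 drops to a single bond. That leaves the product `CC[C@@:6]12O[C@@H:9]([CH:8]=[CH:5]1)[C@@:1](Cl)(C=O)[CH2:4]2`, in which the oxygen bridges C6 and C9.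

I count the reacting atoms at the saddle point: C6, C5, C8, C9, C1, C4. They form a ring of six atoms. The approach is endo, and the aldehyde partner is s-cis.

The geometries come next. The saddle point and the minima on both sides were optimised at B3LYP-D3(BJ)/def2-SVP in the gas phase. Every other level is a single point on those geometries. I fix my convention: unless something else is named, an energy here is an electronic energy at B3LYP-D3(BJ)/def2-SVP in the gas phase, and a barrier is counted from the separated molecules.

How high is the barrier at the level of the optimisation? The calculation gives a barrier in electronic energy above the separated molecules at B3LYP-D3(BJ)/def2-SVP in the gas phase that comes to 11.1 kcal/mol. And where does the product lie? I find a -9.0 kcal/mol reaction energy in electronic energy between the separate, relaxed molecules of the two sides at B3LYP-D3(BJ)/def2-SVP in the gas phase.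

What do the other levels make of this step? I keep the basis set and take away the correction term in the name. Here, set against B3LYP-D3(BJ)/def2-SVP, B3LYP/def2-SVP//B3LYP-D3(BJ)/def2-SVP raises the barrier, counted from the separated molecules, by 10.1 kcal/mol, both in electronic energy in the gas phase. The number itself is a barrier in electronic energy above the separated molecules at B3LYP/def2-SVP//B3LYP-D3(BJ)/def2-SVP in the gas phase that comes to 21.2 kcal/mol. For the two sides, this level has a 0.8 kcal/mol reaction energy in electronic energy between the separate, relaxed molecules of the two sides at B3LYP/def2-SVP//B3LYP-D3(BJ)/def2-SVP in the gas phase.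

Next, the uncorrected name with the other small basis set. Computed there is a barrier in electronic energy above the separated molecules at B3LYP/6-31G(d)//B3LYP-D3(BJ)/def2-SVP in the gas phase that comes to 20.3 kcal/mol. As for the difference, set against B3LYP-D3(BJ)/def2-SVP, B3LYP/6-31G(d)//B3LYP-D3(BJ)/def2-SVP raises the barrier, counted from the separated molecules, by 9.1 kcal/mol, both in electronic energy in the gas phase. The product side comes with a -1.0 kcal/mol reaction energy in electronic energy between the separate, relaxed molecules of the two sides at B3LYP/6-31G(d)//B3LYP-D3(BJ)/def2-SVP in the gas phase.

Now back to the corrected name, with the triple-zeta basis set. The single points yield a barrier in electronic energy above the separated molecules at B3LYP-D3(BJ)/def2-TZVP//B3LYP-D3(BJ)/def2-SVP in the gas phase that comes to 14.4 kcal/mol. In this case, set against B3LYP-D3(BJ)/def2-SVP, B3LYP-D3(BJ)/def2-TZVP//B3LYP-D3(BJ)/def2-SVP raises the barrier, counted from the separated molecules, by 3.3 kcal/mol, both in electronic energy in the gas phase. Beside it stands a -4.3 kcal/mol reaction energy in electronic energy between the separate, relaxed molecules of the two sides at B3LYP-D3(BJ)/def2-TZVP//B3LYP-D3(BJ)/def2-SVP in the gas phase.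

One level remains, with the same triple-zeta basis set. It returns a barrier in electronic energy above the separated molecules at M06-2X/def2-TZVP//B3LYP-D3(BJ)/def2-SVP in the gas phase that comes to 16.0 kcal/mol. I note that set against B3LYP-D3(BJ)/def2-SVP, M06-2X/def2-TZVP//B3LYP-D3(BJ)/def2-SVP raises the barrier, counted from the separated molecules, by 4.9 kcal/mol, both in electronic energy in the gas phase. For the reaction as a whole, it has a -9.9 kcal/mol reaction energy in electronic energy between the separate, relaxed molecules of the two sides at M06-2X/def2-TZVP//B3LYP-D3(BJ)/def2-SVP in the gas phase.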